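In the step `C1[O:2][CH2:5][C@H:9]2N[C@@H:6]12>>C1[O:2][C@H:6]1N[CH:9]=[CH2:5]`, O2-C6 has to form, C9-C6 and O2-C5 have to break and C5-C9 has to rise to a double bond: what barrier stands in the way? The steps classed with this one are steps that start from one molecule, taken from two public data sets and computed anew; they share one pattern of bonds with it: a carbon-oxygen bond forms, a carbon-carbon bond breaks, a carbon-oxygen bond breaks and a carbon-carbon single bond becomes a double bond. For the class it counts which bonds change and which of them share an atom, nothing else in the molecule; no member has more than 10 non-hydrogen atoms.

The reactant is a bicycle whose two rings share the bond C9-C6. One ring has five members: O2, C5, C9, C6 and an unlabelled methylene carbon, which joins C6 to O2. The other has three members: C9, C6 and a nitrogen that carries one hydrogen. C5 is a methylene carbon, while C9 and C6 each bear one hydrogen and the ring nitrogen. The molecule is neutral and carries no substituent beyond its two rings. New in the product is a three-membered ring of O2, C6 and the unlabelled methylene carbon. C6 now bears one hydrogen and the nitrogen as its substituent, and the nitrogen, still with its hydrogen, carries a vinyl group in which C9 bears one hydrogen and C5 is the methylene end. At the saddle point the reacting atoms O2, C5, C9 and C6 form a ring of four atoms.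

The geometries come from B3LYP-D3(BJ)/def2-SVP; the barriers, electronic energies in the gas phase, count from the minimum at the reactant end of the path. From M06-2X/def2-TZVP to ωB97M-V/def2-TZVP this step's barrier goes from 88.3 kcal/mol to 85.2 kcal/mol: by -3.1 kcal/mol. For that change the class's median is -2.2 kcal/mol over 343 steps computed alike; eight of ten lie between -3.1 kcal/mol and -0.5 kcal/mol; this step lies at the lower edge of that span. For a next step of this class computed alike, add the class's median to its barrier at M06-2X/def2-TZVP and allow 1.7 kcal/mol either way for the barrier at ωB97M-V/def2-TZVP: of the steps counted, eight of ten or more bear that out. With nothing added this step's barriers at M06-2X/def2-TZVP and at ωB97M-V/def2-TZVP lie 3.1 kcal/mol apart; with the median added the sum reads 86.1 kcal/mol and misses by 0.9 kcal/mol: within the allowance. This step is itself among the 343 steps counted.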